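`C[C:4](C)=[N+:9](C1CC1)[BH3-:8]>>C[CH:4](C)[N:9](C1CC1)[BH2:8]`

`C[C:4](C)=[N+:9](c1ccco1)[BH3-:8]>>C[CH:4](C)[N:9](c1ccco1)[BH2:8]`

One class holds both reactions shown: taken from left to right as drawn, either one is a hydride shift from boron to carbon in the Lewis adduct of a borane and an imine.

The single change between the two structures is the group on N9: a cyclopropyl group in the cyclopropyl member, a 2-furyl group in the 2-furyl member. The cyclopropyl group is a three-membered ring of carbons, attached through one of them; the 2-furyl group is a five-membered ring of four carbons and one oxygen, attached through the carbon beside the oxygen. On the left-hand side of each reaction stands the adduct: N9 carries a positive formal charge and is double-bonded to C4, which bears two methyl groups, while B8, bound to N9, carries a negative formal charge and three hydrogens, H8 among them. On the right-hand side stands a neutral molecule with no formal charge on N9 or B8: C4 now bears the former H8, and B8 keeps two hydrogens. In both members H8-C4 forms and B8-H8 breaks, and C4-N9 drops to a single bond. On each side the changed group stands directly on N9, an atom whose bond to C4 changes, and it is thus next to C4 and to B8.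

Lower means further towards the negative; at 1.0 kcal/mol or less apart, two reaction energies are too close to call; gas phase and electronic energy are common to the four reaction energies; a reaction energy is, for both members, the difference between the reactant and the product, each at its lowest located minimum, left-hand side subtracted from right-hand side; at neither level is a structure relaxed again: reactants and products stand as optimised at B3LYP-D3(BJ)/def2-SVP.

The cyclopropyl member's reaction energy at M06-2X/def2-TZVP amounts to -24.9 kcal/mol, the 2-furyl member's to -28.3 kcal/mol, so that the 2-furyl member lies 3.4 kcal/mol lower.

Taken at ωB97M-V/def2-TZVP, the reaction energy is -24.0 kcal/mol in the cyclopropyl member's case and -27.8 kcal/mol in the 2-furyl member's; the two differ by 3.8 kcal/mol, with the 2-furyl member the lower.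

On paper, the 2-furyl member's reaction forwards and the cyclopropyl member's backwards add up to an exchange, whose energy is the 2-furyl member's reaction energy less the cyclopropyl member's.

On going from M06-2X/def2-TZVP to ωB97M-V/def2-TZVP the reaction energy of the cyclopropyl member shifts by +0.9 kcal/mol, the one of the 2-furyl member by +0.5 kcal/mol; the difference was -3.4 kcal/mol and becomes -3.8 kcal/mol: a change of 0.4 kcal/mol.

In this class, where 115 pairs of 80 reactions are counted, a pair's difference changes by a median of 0.2 kcal/mol, against 0.6 kcal/mol for a reaction energy alone, both as sizes; in eight pairs out of ten the change is 0.4 kcal/mol or less; a lower member can be named at M06-2X/def2-TZVP in 82 pairs: at ωB97M-V/def2-TZVP the same member is lower in 78, the other in none, and the call is too close in 4; this pair was itself counted.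

Given a further pair from this class, the difference at M06-2X/def2-TZVP is kept as the estimate at ωB97M-V/def2-TZVP, with 0.4 kcal/mol either way covering eight cases out of ten; of the 82 ranked pairs the ranking survives in 78; single reaction energies are shifted at least twice as much, 0.6 kcal/mol against 0.2 kcal/mol in the median; the 0.4 kcal/mol reflects how the differences scatter, not how accurate either level is.

Held against that rule, this pair's difference changes by 0.4 kcal/mol, within the rule's 0.4 kcal/mol; the 2-furyl member stays the lower member, at M06-2X/def2-TZVP and at ωB97M-V/def2-TZVP.

How often such an estimate holds was counted on some computed cases of the class; for further cases it may hold less often.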